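Question: how does `C[C:7](=O)[C:5](O)(O)[CH:6](C)C` split into `CC(C)=C(O)O` and `CC=O`, what does the transition state look like, and how high is the barrier?

Seeing the structures, the forecaster thought of a single cyclic fragmentation with the hydrogen passing across to the carbonyl carbon. The drawn structures say what has to happen. H6 sits on C6, which also bears two methyl groups. C6 is bonded to C5, the carbon with two hydroxyl groups, and C5 is bonded to the acetyl carbon C7. In the step C6-H6 breaks, C5-C7 breaks, and C7-H6 forms. The reacting atoms H6, C6, C5 and C7 form a ring of four atoms at the transition state.

The forecaster reasoned that a hydrogen bridging two carbons in so small a ring would have poor overlap. It reasoned that the breaking bonds would get their compensation from the new bond only toward the end, so the cost should be high. The forecaster argued that the substituents should help somewhat. In the forecaster's view the lone pairs of the two hydroxyl oxygens would support C5 as its bond to C7 dissolves. The forecaster judged that the hydrogen on the tertiary carbon would be given up readily, and that the carbonyl carbon could accept it with something of a hydride's character. The forecaster concluded that these aids would leave the cost of the small ring in place, and that the barrier should lie above those of cyclic transfers through wider rings. For the geometry, the forecaster pictured a carbon-carbon bond stretched a good way. The hydrogen was expected roughly midway between its two carbons, somewhat closer to C6. The forecaster inferred that the saddle point should be central, since breaking and forming would both be under way with neither complete.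

Now the calculation, beginning with the geometry. The bond that gives up the hydrogen starts with C6-H6 at 1.10 Å at the reactant end of the path, and the optimised saddle point has C6-H6 at 1.68 Å at the transition state. The forecast of 1.40 Å for C6-H6 was 0.28 Å too short. The new bond to hydrogen stands with C7-H6 at 1.22 Å. The carbon-carbon bond starts with C5-C7 at 1.55 Å at the reactant end of the path, and the saddle point shows C5-C7 at 1.65 Å at the transition state. On this distance, the forecast of 2.15 Å for C5-C7 was 0.50 Å too long.

How far has each bond come? Here by bond order is meant the Wiberg bond order in the IAO basis, by charge the IAO charge, at B3LYP-D3(BJ)/def2-SVP. At the saddle point C6-H6 has covered 76% of the way to its product bond order at the transition state, and C7-H6 has covered 72% of the way to its product bond order. For the third bond, C5-C7 has covered 20% of the way to its product bond order. In the computed bond orders, on average the three forming and breaking bonds stand at 56% of their change in bond order. As to where the saddle point lies on the path, the blind forecast that the transition state would be central holds: this is a central transition state.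

What remains is the height. For what comes next, energies are given in electronic energy at ωB97M-V/def2-TZVP//B3LYP-D3(BJ)/def2-SVP in the gas phase, unless something else is named, and a barrier is counted from the minimum at the reactant end of the path. The climb to the saddle point comes out as a 70.6 kcal/mol barrier in electronic energy above the minimum at the reactant end of the path at ωB97M-V/def2-TZVP//B3LYP-D3(BJ)/def2-SVP in the gas phase. The blind forecast of 62.0 kcal/mol for the barrier in electronic energy above the minimum at the reactant end of the path at ωB97M-V/def2-TZVP//B3LYP-D3(BJ)/def2-SVP in the gas phase was 8.6 kcal/mol too low.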